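In the substrate and the allyl bromide, `c1c(ccc(OCC)c1)/C=C/C(N/N=c1\c2ccccc2c[n:4][nH]1)=O.[CH2:6]([Br:7])C=C>>C([CH2:6][n+:4]1[nH]/c(c2ccccc2c1)=N/NC(/C=C/c1ccc(OCC)cc1)=O)=C.[Br-:7]`, the reacting atoms are N4 and C6. As drawn on the left, N4 is a ring nitrogen with two neighbours: a ring nitrogen bearing hydrogen and a ring carbon bearing hydrogen, which joins the fused benzene ring. Beyond the hydrogen-bearing nitrogen, the next ring carbon has a double bond to an exocyclic nitrogen, and this chain continues through a second nitrogen to an amide carbonyl, an alkene and an ethoxyphenyl ring. C6 is a methylene carbon between Br7 and the vinyl group. In the product, N4 bears the allyl group and a formal positive charge, and Br7 stands alone as bromide. N4-C6 forms and C6-Br7 breaks. The step is a substitution of halide by the ring nitrogen of a pyridine-type ring. How high is the barrier of this step, and how many numbers can be quoted for the one saddle point? In what comes next, barriers start from the separated molecules, as gas-phase electronic energy, where nothing else is named. Both geometries and energies rest on OrbMol v2 (a neural network potential). The calculation assigns the step a barrier of 29.7 kcal/mol, in electronic energy, above the separate molecules. What does the kind of energy do to that number? The treatment of low modes after Grimme places the entropy of each vibration between that of a harmonic oscillator and that of a free rotor, nearer the rotor the softer the vibration, while zero-point energy and enthalpy stay harmonic. Free energy (298 K and 1 atm, low modes treated after Grimme) instead of electronic energy raises the barrier counted from the isolated molecules by 14.0 kcal/mol. The step then carries a barrier of 43.7 kcal/mol, in free energy, above the isolated molecules. Where does the count begin? Two partners offer two zeros. From the complex of both partners the electronic barrier is 4.4 kcal/mol higher than from the separated molecules. The calculation accordingly yields a barrier of 34.1 kcal/mol, in electronic energy, above the complex of the two partners. Beside it stands a barrier of 36.0 kcal/mol, in free energy, above the two partners' complex. The path was followed from one initial conformer. The potential imitates ωB97M-V with def2-TZVPD.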